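Student: What has to be made and what has to be broken to get from the left side to the right side of `CO[B:4](OC)[CH2:7][C:2]#[C:1]C1CC1.[CH2:8]=[O:3]>>CO[B:4](OC)[O:3][CH2:8][C:1](C1CC1)=[C:2]=[CH2:7]`?

Tutor: Two bonds have to be made, C1-C8 and B4-O3, and one has to be broken, C7-B4. The step drawn here, read from left to right, is a propargylboration of an aldehyde, in which the far end of the triple bond takes the carbonyl carbon over a ring of six. The left side holds two molecules. The boron compound `CO[B:4]([CH2:7][C:2]#[C:1]C1CC1)OC` has its boron atom B4 on the methylene carbon C7, and its triple bond lies between C1 and C2. Its partner is formaldehyde, `[CH2:8]=[O:3]`, in which the carbon C8 is doubly bonded to the oxygen O3. The right side holds one molecule, `[CH2:7]=[C:2]=[C:1]([CH2:8][O:3][B:4](OC)OC)C1CC1`, which is both an allene and a borate ester. C1 is an outer carbon of the allene, C2 is its central carbon, and C7 is its methylene end. The oxygen O3 bridges B4 and C8 through two single bonds, and B4 is bonded to three oxygen atoms. C1-C2 drops to a double bond. C2-C7 rises to a double bond. O3-C8 drops to a single bond. The substituents at the reacting atoms are two methoxy groups on B4 and a cyclopropyl group on C1, while C8 begins with only its two hydrogen atoms beside O3. None of the three molecules carries a formal charge as drawn.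

Everything here is at B3LYP-D3(BJ)/def2-SVP in the gas phase, the geometries and harmonic frequencies too; the class is one in which two molecules become one; each reaction energy is the difference between the separate, relaxed molecules of the two sides: what the product side has, less what the reactant side has; each species counts as an ideal gas at 1 atm, 298.15 K. The electronic reaction energy of this step, -51.6 kcal/mol, becomes -35.9 kcal/mol in free energy: the correction amounts to +15.7 kcal/mol. By itself the entropy term is +12.6 kcal/mol: of two molecules' translation and rotation only one molecule's is left in the product; the rest of the correction, +3.1 kcal/mol, is zero-point energy and thermal enthalpy. Class aside, over 22,021 computed steps in which two molecules become one, none larger than 28 non-hydrogen atoms, the corrections have their median at +18.1 kcal/mol; +16.1 kcal/mol to +19.7 kcal/mol holds four in five; without a class to go by, the estimate is the electronic reaction energy plus 18.1 kcal/mol, give or take 2.0 kcal/mol. That margin comes from the classes counted, most of them cycloadditions, and does not hold for every class: many steps that join two molecules add only about 15 kcal/mol. Narrowed to this class (34 counted steps) the median correction is +15.9 kcal/mol and four in five fall between +14.8 kcal/mol and +16.7 kcal/mol; this step's own correction lies inside that range. The class's rule gives a further step's reaction energy in free energy as its electronic reaction energy plus 15.9 kcal/mol, give or take 1.1 kcal/mol (how far that range reaches from its median); it is the correction's spread that the margin measures: how accurate the reaction energy is at this level is another matter. For this step the coarser estimate is -33.5 kcal/mol, the computed value -35.9 kcal/mol: 2.4 kcal/mol away, outside the coarser rule's margin of 2.0 kcal/mol. With the class known, -51.6 kcal/mol plus 15.9 kcal/mol comes to -35.7 kcal/mol, which leaves 0.2 kcal/mol to the computed -35.9 kcal/mol, inside the class's margin of 1.1 kcal/mol; on this step the class's rule is the closer of the two.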